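`CC(=O)c1ccc([C@@H:7]([CH3:8])[O:9][CH:5]=[O:6])cc1>>CC(=O)c1ccc([CH:7]=[CH2:8])cc1.[O:9]=[CH:5][OH:6]`

`Fc1c(F)c(F)c([C@@H:7]([CH3:8])[O:9][CH:5]=[O:6])c(F)c1F>>Fc1c(F)c(F)c([CH:7]=[CH2:8])c(F)c1F.[O:9]=[CH:5][OH:6]`

Read from left to right, both reactions drawn here are of one class: each is an ester pyrolysis (syn elimination of an acid from a carboxylic or carbonic ester).

The single change between the two structures is the aryl group on C7: the 4-acetylphenyl member carries a benzene ring with an acetyl group para to the point of attachment, and the pentafluorophenyl member carries a benzene ring with a fluorine atom on each of its five remaining positions. The rest of the two reactants is alike. Each is a formate ester of a secondary benzylic alcohol: C7 bears the aryl group, a hydrogen atom, the methyl carbon C8 and the ester oxygen O9, and O9 is joined to the formyl carbon C5, which carries the carbonyl oxygen O6. In both reactions H8 passes from C8 to O6: H8-O6 forms, while H8-C8 and C7-O9 break. C8-C7 rises to a double bond, O9-C5 rises to a double bond, and C5-O6 drops to a single bond. The reacting atoms C7, C8, H8, O6, C5 and O9 form a ring of six atoms. The changed group is attached directly to C7, a reacting atom that loses its bond to O9; the acetyl group of the 4-acetylphenyl member stands further off, at the para position of the ring. The products are formic acid, which holds O9, C5, O6 and H8, and a styrene whose vinyl group is built from C7 and C8 and which still carries the aryl group of its member on C7.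

The zero of both barriers is the reactant at its lowest located minimum; one set of geometries, from B3LYP-D3(BJ)/def2-SVP, serves both levels; a gap is called only where it is larger than 1.0 kcal/mol; the numbers compared are electronic energies in the gas phase.

The 4-acetylphenyl member comes to a barrier of 43.8 kcal/mol at B3LYP-D3(BJ)/def2-SVP, the pentafluorophenyl member to one of 44.8 kcal/mol: the two lie 1.0 kcal/mol apart, too close to call.

At B3LYP-D3(BJ)/def2-TZVP the calculation gives 42.5 kcal/mol for the 4-acetylphenyl member and 43.7 kcal/mol for the pentafluorophenyl member; between the two lies a gap of 1.2 kcal/mol, the 4-acetylphenyl member being the lower.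

The barriers move by -1.3 kcal/mol for the 4-acetylphenyl member and by -1.1 kcal/mol for the pentafluorophenyl member between B3LYP-D3(BJ)/def2-SVP and B3LYP-D3(BJ)/def2-TZVP; the gap between the two, counted as the pentafluorophenyl member's barrier less the 4-acetylphenyl member's, changes from +1.0 kcal/mol to +1.2 kcal/mol, by 0.2 kcal/mol.

Across 157 counted pairs of 169 reactions in this class, by size, the median move is 1.2 kcal/mol for a barrier and 0.5 kcal/mol for a gap, and eight gaps of ten move by 1.2 kcal/mol or less; of the 105 pairs whose gap is called at B3LYP-D3(BJ)/def2-SVP, the order at B3LYP-D3(BJ)/def2-TZVP is the same in 94, the reverse in none and too close to call in 11; this pair is among those counted.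

Turning to a further pair of the class, the estimate of the gap at B3LYP-D3(BJ)/def2-TZVP is the gap at B3LYP-D3(BJ)/def2-SVP, to within 1.2 kcal/mol in eight cases of ten; the barriers themselves move at least twice as far: 1.2 kcal/mol in the median against 0.5 kcal/mol; these numbers leave aside how near either level comes to the truth.

Worked on this pair: a move of 0.2 kcal/mol, within the allowance of 1.2 kcal/mol; and an order that cannot be called at B3LYP-D3(BJ)/def2-SVP is called at B3LYP-D3(BJ)/def2-TZVP: the lower barrier is the 4-acetylphenyl member's.

How often such an estimate holds was counted on some computed cases of the class; for further cases it may hold less often.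

With the geometries unchanged, a better level, ωB97M-V/def2-TZVP, gives barriers of 50.2 kcal/mol for the 4-acetylphenyl member and 51.3 kcal/mol for the pentafluorophenyl member.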